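The bonds at stake can be read from the reaction as drawn, `O=[C:7]=[NH:2].[H]/[N:1]=[CH:9]\[NH2:3]>>[H]/[N:3]=[CH:9]\[NH:1][C:7](=O)[NH2:2]`: N1-C7 and N2-H3 form, and N3-H3 breaks. The hydrogen H3 passes from N3 to N2, and N1 attaches to C7, the carbon that carries the oxygen. C9-N3 rises to a double bond, N1-C9 drops to a single bond, and C7-N2 drops to a single bond. At the saddle point the reacting atoms form a ring of six atoms: N1, C7, N2, H3, N3 and C9.

That saddle point and the minima on both sides were optimised at B3LYP-D3(BJ)/def2-SVP, and every other level discussed for this step is a single point on those geometries. Two questions are open. How high is the barrier at the level that produced the geometries? And how far does that number shift when the same structures are taken to other levels?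

For the energies, the level is B3LYP-D3(BJ)/def2-SVP in the gas phase and the energies are given in electronic energy, unless something else is named; a barrier is counted from the separated molecules. The geometry's own level gives a barrier of 38.3 kcal/mol in electronic energy above the separated molecules at B3LYP-D3(BJ)/def2-SVP in the gas phase.

A first single point on these structures yields a barrier of 42.7 kcal/mol in electronic energy above the separated molecules at B3LYP/def2-SVP//B3LYP-D3(BJ)/def2-SVP in the gas phase. In electronic energy in the gas phase, the change from B3LYP-D3(BJ)/def2-SVP to B3LYP/def2-SVP//B3LYP-D3(BJ)/def2-SVP raises the barrier, counted from the separated molecules, by 4.3 kcal/mol.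

A second single point on the same structures arrives at a barrier of 44.0 kcal/mol in electronic energy above the separated molecules at ωB97M-V/def2-TZVP//B3LYP-D3(BJ)/def2-SVP in the gas phase. In electronic energy in the gas phase, the change from B3LYP-D3(BJ)/def2-SVP to ωB97M-V/def2-TZVP//B3LYP-D3(BJ)/def2-SVP raises the barrier, counted from the separated molecules, by 5.6 kcal/mol.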